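At the reactant end of the path stand two separate molecules, `CC#[N+][S-]` and `O=C1CCOCC1`. The step as drawn, with labels on the reacting atoms, is `C[C:7]#[N+:2][S-:8].C1C[C:1](=[O:3])CCO1>>C[C:7]1=[N:2][S:8][O:3][C:1]12CCOCC2`. The step drawn here, read from left to right, is a 1,3-dipolar cycloaddition of a nitrile sulfide to a carbonyl group. This way round is one of two ways in which these two partners could add; calculation alone does not settle which way such partners take in an experiment.

In the labelled structures, C7 carries a methyl group and is joined to N2 by a triple bond. N2 bears a positive formal charge and is joined to S8, which bears a negative one. The other molecule is a six-membered ring with one oxygen among its ring atoms. On the ring carbon C1 stands O3, joined to it by a double bond. No bond to the ring oxygen changes as drawn.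

Two bonds form: C7-C1 joins the two carbons, and S8-O3 joins the sulfur to the carbonyl oxygen. As drawn, C1-O3 drops to a single bond, and C7-N2, triple on the left, is double on the right. Neither N2 nor S8 carries a formal charge on the right. The drawn product holds a new five-membered ring, and that ring shares one carbon with the old six-membered ring.

Numbers now come into it. Throughout, the setting, unless another is named: electronic energy, B3LYP-D3(BJ)/def2-SVP, the gas phase, with a barrier measured from the complex of the two partners. For the bonds, the bond orders are of Wiberg's kind, in the IAO basis.

The atoms to watch are C7 with C1, and S8 with O3. How far apart do these pairs stand near the start of the stretch in which the bonds change? At 3% of the stretch of the path in which the bonds change, the electronic energy at B3LYP-D3(BJ)/def2-SVP in the gas phase is 18.7 kcal/mol above the complex of the two partners, with C7-C1 at 2.58 Å (bond order 0.06), S8-O3 at 2.75 Å (0.05).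

The next matter is the saddle point of the path. Where does the transition state lie? 46% of the stretch of the path in which the bonds change lies before the transition state.

What do C7-C1 and S8-O3 look like there? At 46% of the stretch of the path in which the bonds change, the electronic energy at B3LYP-D3(BJ)/def2-SVP in the gas phase is 28.3 kcal/mol above the complex of the two partners, with C7-C1 at 1.99 Å (bond order 0.43), S8-O3 at 2.46 Å (0.26).

How high is the climb? The climb comes out as a barrier of 28.3 kcal/mol at B3LYP-D3(BJ)/def2-SVP in the gas phase, in electronic energy, above the complex of the two partners. Beside it stands a barrier of 30.0 kcal/mol at ωB97M-V/def2-TZVP//B3LYP-D3(BJ)/def2-SVP in the gas phase, in electronic energy, above the complex of the two partners.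

How far have the two forming bonds come at the transition state, judged by their bond orders? The two forming bonds have made 38% of their change in bond order at the transition state, on average: by that measure (under 40% early, over 60% late) it is early; where it lies on the way, in per cent of the stretch, is another measure. The path has a single stage.

Where do C7 and C1, and S8 and O3, stand towards the close of the stretch? At 97% of the stretch of the path in which the bonds change, the electronic energy at B3LYP-D3(BJ)/def2-SVP in the gas phase is 6.2 kcal/mol above the complex of the two partners, with C7-C1 at 1.56 Å (bond order 0.93), S8-O3 at 1.93 Å (0.76). The point at 97% of that stretch is not the path's end: its energy stands 9.4 kcal/mol above the minimum at the product end of the path. The whole step has a reaction energy of -3.2 kcal/mol at B3LYP-D3(BJ)/def2-SVP in the gas phase, in electronic energy, between the minima at the two ends of the path. With the geometries unchanged, a better level, ωB97M-V/def2-TZVP, gives this step a reaction energy of -16.5 kcal/mol.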